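I start from the drawing: `O=C1CC[N+:6](=[CH2:3])[N-:4]1.CC(C)O[CH:5]=[CH2:8]>>CC(C)O[C@@H:5]1[CH2:3][N:6]2CCC(=O)[N:4]2[CH2:8]1`. N4 carries the formal negative charge and sits next to the ring carbonyl. N6 carries the formal positive charge and holds the methylene carbon C3 by a double bond. N4 and N6 are bonded to each other in the ring. On the alkene, C5 bears the isopropoxy group and C8 is the bare methylene end. As drawn, from left to right, this step is a 1,3-dipolar cycloaddition of an azomethine imine to an alkene. Two bonds must form: C3-C5 and N4-C8. C3-N6 drops to a single bond. C5-C8 drops to a single bond as well. The saddle point between the two ends has the endo shape.

How high is it? Which kind of energy do I quote, and from which zero do I count? I have to settle these one at a time.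

I fix the convention: unless the sentence names something else, read every energy as electronic energy at ωB97M-V/def2-TZVP on geometries from B3LYP-D3(BJ)/def2-SVP in the gas phase and every barrier as measured from the separated molecules. The calculation puts the saddle point at a 14.1 kcal/mol barrier above the separated molecules, in electronic energy at ωB97M-V/def2-TZVP//B3LYP-D3(BJ)/def2-SVP in the gas phase. That is my first entry, and I go on from the bare electronic energy, one kind at a time.

Zero-point energy comes next, and I write down a 15.1 kcal/mol barrier above the separated molecules, in electronic energy with zero-point energy at ωB97M-V/def2-TZVP//B3LYP-D3(BJ)/def2-SVP in the gas phase. Enthalpy is the next entry, with a 14.5 kcal/mol barrier above the separated molecules, in enthalpy at ωB97M-V/def2-TZVP//B3LYP-D3(BJ)/def2-SVP in the gas phase.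

The free energy of activation is the difference in free energy between the saddle point and its starting state, the quantity that stands in the exponent of the rate expression of transition-state theory. The harmonic treatment yields a 28.0 kcal/mol barrier above the separated molecules, in free energy (harmonic, 1 atm) at ωB97M-V/def2-TZVP//B3LYP-D3(BJ)/def2-SVP in the gas phase. The low modes get their own treatment, and I note a 28.8 kcal/mol barrier above the separated molecules, in free energy (low modes after Grimme, 1 atm) at ωB97M-V/def2-TZVP//B3LYP-D3(BJ)/def2-SVP in the gas phase.

What about the standard state? I keep the harmonic treatment and write down a 26.2 kcal/mol barrier above the separated molecules, in free energy (harmonic, 1 M) at ωB97M-V/def2-TZVP//B3LYP-D3(BJ)/def2-SVP in the gas phase. With the low modes treated as well, I reach a 26.9 kcal/mol barrier above the separated molecules, in free energy (low modes after Grimme, 1 M) at ωB97M-V/def2-TZVP//B3LYP-D3(BJ)/def2-SVP in the gas phase.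

Now the zero. So far I have counted from the separated molecules. The partners also form a complex, a minimum at the reactant end of the path, and I recount from it. In the calculation that count carries a 22.7 kcal/mol barrier above the complex of the two partners, in electronic energy at ωB97M-V/def2-TZVP//B3LYP-D3(BJ)/def2-SVP in the gas phase. In free energy I record a 24.4 kcal/mol barrier above the complex of the two partners, in free energy (low modes after Grimme, 1 M) at ωB97M-V/def2-TZVP//B3LYP-D3(BJ)/def2-SVP in the gas phase.

How far apart do the two zeros lie? I check that with the method that made the geometries. Counted from the complex of the two partners the barrier in electronic energy at B3LYP-D3(BJ)/def2-SVP in the gas phase is 10.6 kcal/mol higher than counted from the separated molecules. One caution: in a basis of this size each partner borrows the other's basis functions once the two are close, which lowers the complex and the transition state by a few kcal/mol against the separated molecules (basis-set superposition).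

Where does the step lead? The step has a reaction energy that comes to -28.6 kcal/mol between the minima at the two ends of the path, in electronic energy at B3LYP-D3(BJ)/def2-SVP in the gas phase. It also shows a reaction energy that comes to -33.1 kcal/mol between the minima at the two ends of the path, in electronic energy at ωB97M-V/def2-TZVP//B3LYP-D3(BJ)/def2-SVP in the gas phase.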